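`O[CH:7]=[CH2:8].CC[CH:2]=O`

Start with what is drawn. In both reactions the enol `C=CO` meets a formyl compound, and the formyl hydrogen H2 sits on the carbonyl carbon C2. The ethyl member reads `O[CH:7]=[CH2:8].CC[CH:2]=O>>CC[C:2](=O)[CH2:8][CH2:7]O`, and the hydrazinyl member reads `O[CH:7]=[CH2:8].NN[CH:2]=O>>NN[C:2](=O)[CH2:8][CH2:7]O`. Three bonds change as drawn: C8-C2 forms, C7-H2 forms, and C2-H2 breaks. The reacting atoms C2, H2, C7 and C8 make a ring of four atoms at the saddle point. The one group that differs stands directly on C2, an atom that takes on one bond and gives up another. In one member it is an ethyl group, joined through carbon; in the other a hydrazinyl group, joined through nitrogen. The hydroxyl group of the enol sits on C7 in both.

From the structures alone, the forecaster reasoned that the new bond to C2 should have the character of an attack by the enol carbon on the carbonyl carbon. The forecaster judged that the ethyl group would leave that carbon an ordinary aldehyde carbon, open to such an attack. The nitrogen lone pair of the hydrazinyl group was expected to spread into the carbonyl group, and the forecaster thought that this would make the carbonyl carbon a poorer target. The forecaster argued that this sharing would steady the reactant, and that part of it would be given up once the carbonyl carbon is bent out of its flat arrangement. It reasoned that the added electron density would also work against negative charge gathering there.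

Now the energies, with the convention stated once: what follows is electronic energy at B3LYP-D3/TZVP in the gas phase wherever nothing else is named, with each barrier counted from the separate reactants, each as the data set optimised it on its own. The energies are the RGD1 data set's own, at B3LYP-D3/TZVP; the set assigned each saddle point to its reaction with a trained classifier and reports no path followed from any of them at a DFT level; bond orders and charges are ours, at B3LYP-D3(BJ)/def2-SVP on the data set's geometries. On the two barriers: the blind forecast that the ethyl member would have the lower barrier holds: the barrier in electronic energy at B3LYP-D3/TZVP in the gas phase (above the separate reactants, each as the data set optimised it on its own) for the ethyl member, 48.5 kcal/mol, is lower than that for the hydrazinyl member, 64.2 kcal/mol. Set side by side, the barrier in electronic energy at B3LYP-D3/TZVP in the gas phase (above the separate reactants, each as the data set optimised it on its own) of the ethyl member lies 15.7 kcal/mol below that of the hydrazinyl member. On the size of the gap: the blind forecast of 3.0 kcal/mol for the gap by which the ethyl member would lie below the other, both barriers taken in electronic energy at B3LYP-D3/TZVP in the gas phase (above the separate reactants, each as the data set optimised it on its own), came out 12.7 kcal/mol too small.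

What does each saddle point look like? For what follows, bond orders are Wiberg bond orders in the IAO basis, at B3LYP-D3(BJ)/def2-SVP on the data set's geometries. The changed group stands on C2. The bond to ask about next is C8-C2. For it the calculation gives that C8-C2 at the transition state of the ethyl member, 1.69 Å, is longer than that bond at the transition state of the hydrazinyl member, 1.63 Å. Within the ethyl member, C8-C2 is further along than C7-H2 at the transition state of the ethyl member, and at the transition state of the ethyl member, C2-H2 is less advanced than C8-C2. Within the hydrazinyl member, C8-C2 is further along than C7-H2 at the transition state of the hydrazinyl member, and at the transition state of the hydrazinyl member, C8-C2 is further along than C2-H2. The other new bond is C7-H2, and the calculation gives C7-H2 measuring 1.73 Å at the transition state of the ethyl member and C7-H2 measuring 1.76 Å at the transition state of the hydrazinyl member. For the rest of the ring, the two members are about the same in the C2-H2 distance and the mean share of their change in bond order that the three forming and breaking bonds have made, all at the transition state. On how evenly the bonds change, the synchronicity at the transition state of the ethyl member, 0.62, is larger than that at the transition state of the hydrazinyl member, 0.56. As to position, the transition state is central in both members. On the product side, the calculation gives that the reaction energy in electronic energy at B3LYP-D3/TZVP in the gas phase (between the molecules of the two sides, each as the data set optimised it on its own) for the hydrazinyl member, -27.0 kcal/mol, and that for the ethyl member, -27.5 kcal/mol, are about the same.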